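Question: for the fragmentation `[H]/N=[C:2](\[O:5][CH:3]=O)[CH:4]=[O:7]>>O=[CH:3][O+:7]=[CH-:4].N=[C:2]=[O:5]`, in what sequence do the bonds change, where does the transition state lie, and how high is the barrier?

Start with the drawn structure of the reactant `[H]/N=[C:2](\[O:5][CH:3]=O)[CH:4]=[O:7]`. The carbon C2 carries three things: an imine nitrogen with its hydrogen, the oxygen O5, and the aldehyde carbon C4. O5 in turn holds the formyl carbon C3, and C4 is doubly bonded to the oxygen O7. Counting round C3, O5, C2, C4 and O7 gives a chain of five atoms whose two ends, C3 and O7, are unbonded in the reactant. The products are `O=[CH:3][O+:7]=[CH-:4]` and `N=[C:2]=[O:5]`. To get there, C3-O7 forms, O5-C3 breaks and C2-C4 breaks. The formyl group thus passes from one oxygen to the other, and the carbon skeleton is split into two fragments. The reacting atoms make a ring of five atoms at the transition state.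

What would one expect from the structures alone? The forecaster reasoned that a lone pair on O7 could assist the attack on C3. It therefore expected the transfer of the formyl group to come first, with the carbon-carbon scission trailing once O5 could begin to double up to C2. The forecaster pictured one saddle point with two stages, the shift and then the scission. The forecaster judged that making a carbene-like fragment from a closed-shell ester should be strongly uphill, so that the transition state should be late. The forecaster thought that the cumulated product would repay only some of the cost, and it guessed a high barrier.

Now follow the path from the reactant end. Two conventions are needed: what follows is electronic energy at B3LYP-D3(BJ)/def2-SVP in the gas phase wherever nothing else is named, with each barrier counted from the minimum at the reactant end of the path, and the bond orders are of Wiberg's kind, in the IAO basis. The place to look in the middle of the stretch is the formyl carbon between its two oxygens, with the carbon-carbon bond as a check: at 49% of the stretch of the path in which the bonds change the electronic energy at B3LYP-D3(BJ)/def2-SVP in the gas phase is 36.0 kcal/mol above the minimum at the reactant end of the path, with C3-O7 at 1.65 Å (bond order 0.56), C2-C4 at 1.48 Å (1.00), O5-C3 at 2.11 Å (0.29). For the bond to the old oxygen, the calculation gives that O5-C3 reaches half of its change at 34% of the stretch of the path in which the bonds change, and for the bond to the new oxygen, C3-O7 reaches half of its change at 42% of that stretch. What remains to be followed is the link between the two future fragments, and here C2-C4 reaches half of its change at 82% of that stretch. On the sequence: the blind forecast that C3-O7 would change before C2-C4 along the path holds: along the path C3-O7 changes before C2-C4. For the other breaking bond, along the path O5-C3 changes before C2-C4. On the form of the path: the blind forecast that the path would run in two stages holds: the path runs in two stages through a single transition state, with no minimum between them.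

Where is the top of the climb? According to the calculation, the transition state lies at 93% of the stretch of the path in which the bonds change. On its position: the blind forecast that the transition state would be late holds: judged by how far the bond changes have come, the transition state is late. At that point C3-O7 is further along than C2-C4 at the transition state.

How high is it? The calculation gives a barrier of 68.3 kcal/mol in electronic energy above the minimum at the reactant end of the path at B3LYP-D3(BJ)/def2-SVP in the gas phase. A single-point energy on the same geometry gives a barrier of 66.4 kcal/mol in electronic energy above the minimum at the reactant end of the path at ωB97M-V/def2-TZVP//B3LYP-D3(BJ)/def2-SVP in the gas phase. On the height: the blind forecast of 45.0 kcal/mol for the barrier in electronic energy above the minimum at the reactant end of the path at B3LYP-D3(BJ)/def2-SVP in the gas phase came out 23.3 kcal/mol too low.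

Finally, look at the separation of the two fragments at the product end of the stretch: at 100% of the stretch of the path in which the bonds change the electronic energy at B3LYP-D3(BJ)/def2-SVP in the gas phase is 67.5 kcal/mol above the minimum at the reactant end of the path, with C3-O7 at 1.43 Å (bond order 0.86), C2-C4 at 2.48 Å (0.12), O5-C3 at 2.56 Å (0.03).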